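Which bonds change in the step `C/[CH:9]=[C:3](/O)[N:1](O)[CH:2]=O>>C[C@@H:9]([CH:2]=O)/[C:3](O)=[N:1]/O`, and what barrier does the step carry? In the reactant `C/[CH:9]=[C:3](/O)[N:1](O)[CH:2]=O`, a carbon-carbon double bond joins C3 and C9. C9 carries a methyl group and one hydrogen. C3 carries a hydroxyl group and N1. N1 has three substituents: C3, a hydroxyl group and the formyl carbon C2, which bears one hydrogen and a doubly bonded oxygen. No atom carries a formal charge. Its class: steps of two public data sets, computed anew, in which bonds between the same elements form, break and change their order in the same pattern.

The step takes one molecule to an isomer of it, with no partner and no atom lost. The formyl group sits on N1 in the reactant and on C9 in the product. C9 is a neighbour of C3, and C3 is a neighbour of N1, so the formyl carbon C2 passes between two atoms that share one neighbour. The new bond C2-C9 forms. The bond N1-C2 breaks. N1-C3 rises to a double bond, and C3-C9 drops to a single bond. At the saddle point the reacting atoms N1, C2, C3 and C9 form a ring of four atoms. The hydroxyl groups on C3 and N1, the methyl group on C9 and the carbon-oxygen double bond of the formyl group stay as drawn in the reactant. The product `C[C@@H:9]([CH:2]=O)/[C:3](O)=[N:1]/O` has a carbon-nitrogen double bond between C3 and N1, with a hydroxyl group on each of those two atoms. Its C9 bears four different groups, namely methyl, hydrogen, formyl and C3, and is drawn with one configuration.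

On geometries from B3LYP-D3(BJ)/def2-SVP throughout: electronic energies in the gas phase, with barriers from the minimum at the reactant end of the path. -1.2 kcal/mol: by so much this step's barrier moves from M06-2X/def2-TZVP, 44.6 kcal/mol, to ωB97M-V/def2-TZVP, 43.4 kcal/mol. The 196 steps of its class computed alike show -1.6 kcal/mol in the median for that change, eight of ten between -2.2 kcal/mol and 0.0 kcal/mol: this step lies inside that span. In eight of ten or more of these steps the class's median, added to the barrier at M06-2X/def2-TZVP, gave the barrier at ωB97M-V/def2-TZVP to within 1.6 kcal/mol: on a next step of the class computed alike allow for that much. On this step itself 44.6 kcal/mol with the median added gives 43.0 kcal/mol, 0.4 kcal/mol from the 43.4 kcal/mol at ωB97M-V/def2-TZVP: within that allowance; without the median added the miss is 1.2 kcal/mol; this step is itself among the 196 steps counted.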